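`C=[CH:5][C:4](N)=O.N[NH:6]N`

Note to self: read the drawing before anything else. C4 is a carbonyl carbon with an amino group on it, C5 next door is the inner carbon of a vinyl group, and N6 carries two amino groups: `C=[CH:5][C:4](N)=O.N[NH:6]N>>N[CH:4]=O.C=[CH:5][N:6](N)N`. A class here gathers steps in which the same bonds change; in this step a carbon-hydrogen bond forms, a carbon-nitrogen bond forms, a carbon-carbon bond breaks and a hydrogen-nitrogen bond breaks; its fellow members are steps that start from two molecules, from a public data set, recomputed here. Membership goes by the changing bonds and by which of them share an atom, not by what else the molecules bear; the largest member has 10 non-hydrogen atoms.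

One molecule, `C=[CH:5][C:4](N)=O`, is acrylamide, a primary amide with the vinyl group joined straight to the carbonyl carbon. The other, `N[NH:6]N`, is triazane, an open chain of three nitrogens joined by single bonds, with N6 in the middle and H6 on N6. Both are neutral as drawn, with no formal charge on any atom. C5 carries one hydrogen of its own and a double bond to the terminal methylene carbon, and C4 carries the carbonyl oxygen. H6 moves from N6 to C4: the N6-H6 bond breaks and H6-C4 forms. The vinyl group moves from C4 to N6: C4-C5 breaks and N6-C5 forms. At the saddle point the reacting atoms C4, C5, N6 and H6 form a ring of four atoms. New in the products: formamide, `NC=O`, has H6 on its carbonyl carbon, and `C=CN(N)N` has the vinyl group on a nitrogen that bears two amino groups and no hydrogen.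

One level throughout, B3LYP-D3(BJ)/def2-SVP, geometries and harmonic frequencies included; 298.15 K, ideal gases at 1 atm each; in this class two molecules meet at the saddle point; each barrier is taken from the separated molecules. From electronic to Gibbs free energy a barrier adds three changes: zero-point energy, thermal enthalpy, and entropy times minus the temperature. The electronic barrier of this step, 64.9 kcal/mol, becomes 77.1 kcal/mol in free energy: the correction amounts to +12.2 kcal/mol. +12.6 kcal/mol is the entropy term by itself: where two molecules moved and turned freely, one unit does so at the saddle point, and the rest has become vibration. In the 88 steps counted for this class the median correction is +9.7 kcal/mol, four in five from +8.3 kcal/mol to +11.2 kcal/mol; this step's correction lies over that range. The rule to carry over: electronic barrier plus 9.7 kcal/mol gives the barrier in free energy, within 1.5 kcal/mol for at least four in five counted steps. 64.9 kcal/mol plus 9.7 kcal/mol makes 74.6 kcal/mol; computed: 77.1 kcal/mol; the gap, 2.5 kcal/mol, lies outside the margin.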